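`C/[N+:1]([O-:7])=[N:4]/C(F)(F)F.CO[C:2]#[CH:9]`

Student: Which bonds change when these two molecules meet, and what does the step cost?

Tutor: Take the groups as drawn. N1 bears a methyl group and O7, and it is doubly bonded to N4, which carries the trifluoromethyl group. On the alkyne, C2 carries the methoxy group, and C9 is the terminal carbon with its hydrogen. To put names to them, partner A is `C/[N+:1]([O-:7])=[N:4]/C(F)(F)F`, which bears N1, N4 and O7, and partner B is `[CH:9]#[C:2]OC`, which bears C2 and C9.

Now the bonds. Two bonds form, N4-C9 and O7-C2. N4-N1 drops to a single bond. C9-C2 goes from a triple bond as drawn to a double bond in the product. The ring of the product holds five atoms: C2, C9, N4, N1 and O7.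

What would you guess from the drawing alone? The forecaster reasoned that the methoxy group would polarize the triple bond, leaving C9 nucleophilic and C2 electrophilic. It reasoned that the trifluoromethyl group would make N4 the electrophilic end and O7 the nucleophilic end. It judged that pairing to be matched in both directions. It expected that match to ease the climb, but it expected the lost nitrogen-nitrogen double bond to work against it. The forecaster pictured the occupied orbital of the alkyne concentrated on C9, meeting an empty orbital concentrated on N4. It concluded that N4-C9 should be the shorter contact at the transition state, and that it should be further along than O7-C2.

Let us go to the saddle point, which has a single imaginary frequency of 452i cm-1. There the reacting atoms form a ring of five atoms, and the optimised structure has lengths of 2.08 Å for N4-C9 and 2.15 Å for O7-C2 at the transition state. For scale, the finished ring has N4-C9 measuring 1.45 Å at the product end of the path and O7-C2 measuring 1.37 Å. The blind forecast of 2.05 Å for N4-C9 at the transition state is 0.03 Å shorter than the calculated value and counts as a hit. At the oxygen end, the forecast of 2.30 Å for O7-C2 is 0.15 Å longer than the calculated value and counts as a hit.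

Next we need a measure of bonding. The charges are IAO charges and the bond orders are of Wiberg's kind, in the IAO basis, at B3LYP-D3(BJ)/def2-SVP. The two new contacts show a bond order of 0.37 for N4-C9 at the transition state and a bond order of 0.30 for O7-C2. The three bonds already present show a bond order of 1.31 for N4-N1, a bond order of 2.32 for C9-C2 and a bond order of 1.26 for N1-O7. On average the two forming bonds stand at 33% of their change in bond order. On the relative progress of the two contacts, the blind forecast that N4-C9 would be further along than O7-C2 at the transition state has the numbers leaning its way: they put N4-C9 ahead, though not by enough on every measure for a firm call. Along the path the bonds change in one stage, and the transition state is early.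

So how high is the climb? Barriers are counted from the complex of the two partners; unless something else is named they are given in electronic energy, in the gas phase, at ωB97M-V/def2-TZVP//B3LYP-D3(BJ)/def2-SVP. The calculation gives a barrier of 29.3 kcal/mol in electronic energy above the complex of the two partners at ωB97M-V/def2-TZVP//B3LYP-D3(BJ)/def2-SVP in the gas phase. The blind forecast of 20.0 kcal/mol for the barrier in electronic energy above the complex of the two partners at ωB97M-V/def2-TZVP//B3LYP-D3(BJ)/def2-SVP in the gas phase lies 9.3 kcal/mol under the calculated value.

What does it cost to bend each partner into shape? The 23.4 kcal/mol of electronic energy to distort partner A, the 12.1 kcal/mol of electronic energy to distort partner B and the electronic interaction energy of -19.4 kcal/mol between them add up to the barrier of 16.1 kcal/mol in electronic energy above the separated molecules at B3LYP-D3(BJ)/def2-SVP in the gas phase.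

And where does the step end? The path closes with a reaction energy of -43.6 kcal/mol in electronic energy between the minima at the two ends of the path at ωB97M-V/def2-TZVP//B3LYP-D3(BJ)/def2-SVP in the gas phase.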